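`CC(C)(C)[C:3]1=[CH:10][C@:1]2(C)[N:11]=[N:7][C@H:8]1[N:4]=[N:9]2>>CC(C)(C)[c:3]1[cH:8][n:7][n:11][c:1](C)[cH:10]1.[N:4]#[N:9]`

`COC[C:3]1=[CH:10][C@@:1]2(C)[N:11]=[N:7][C@@H:8]1[N:4]=[N:9]2>>COC[c:3]1[cH:8][n:7][n:11][c:1](C)[cH:10]1.[N:4]#[N:9]`

One class holds both reactions shown: taken from left to right as drawn, either one is a retro-Diels-Alder loss of dinitrogen from the bicyclic adduct of an azine and an alkyne.

Both the tert-butyl member and the methoxymethyl member have one bicyclic molecule on the left-hand side, with bridgeheads C1 and C8 joined by three two-atom bridges: N11 and N7, N9 and N4, C10 and C3. C1 carries a methyl group and C8 a hydrogen. Each right-hand side holds two molecules: a substituted pyridazine, whose six-membered ring runs through C1, C10, C3, C8, N7 and N11, and dinitrogen, made of N4 and N9. Two bonds are gone on the right-hand side, C1-N9 and N4-C8. N9-N4, a double bond on the left-hand side, is the triple bond of dinitrogen on the right-hand side. C1-N11, C1-C10, C8-N7 and C8-C3, single bonds on the left-hand side, are ring bonds of the pyridazine on the right-hand side, and so are N7-N11 and C3-C10, double bonds on the left-hand side. The one group that is changed is the substituent on C3: tert-butyl in the tert-butyl member, methoxymethyl in the methoxymethyl member. On the left-hand side C3 is an alkene carbon next to bridgehead C8, which holds the bond to N4, and two bonds from C1. On the right-hand side the group stands on the same C3, a ring carbon between C8 and C10.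

Right-hand side less left-hand side, taken between the separate, relaxed molecules of the two sides: that is either member's reaction energy; a difference of 1.0 kcal/mol or less is too close to call; above that, the lower reaction energy is the more negative or less positive one; the four reaction energies are computed at B3LYP-D3(BJ)/def2-SVP for the gas phase; the structures of reactants and products were optimised once, at B3LYP-D3(BJ)/def2-SVP, and their harmonic frequencies come from that level too; the conditions behind a free energy are an ideal gas at 1 atm for each molecule, and 298.15 K; one molecule ends as two in both reactions: translation and rotation are gained at the cost of vibration, a gain of entropy that the free energy counts and the electronic energy does not.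

In electronic energy the tert-butyl member shows a reaction energy of -57.7 kcal/mol, the methoxymethyl member one of -58.2 kcal/mol: too close to call, the difference being 0.5 kcal/mol.

In free energy, -71.3 kcal/mol is computed as the reaction energy of the tert-butyl member, -72.4 kcal/mol as that of the methoxymethyl member: a difference of 1.1 kcal/mol, and the methoxymethyl member lies lower.

The difference, the methoxymethyl member's reaction energy less the tert-butyl member's, is itself a reaction energy: that of a formal exchange, the methoxymethyl member's reaction run forwards and the tert-butyl member's run backwards.

The step from electronic energy to free energy changes the reaction energy of the tert-butyl member by -13.6 kcal/mol and that of the methoxymethyl member by -14.2 kcal/mol; that takes the difference from -0.5 kcal/mol to -1.1 kcal/mol: a change of 0.6 kcal/mol.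

The count for this class covers 48 pairs built from 35 reactions: a pair's difference changes by a median of 0.2 kcal/mol, against 13.4 kcal/mol for a reaction energy alone, both as sizes; in eight pairs out of ten the change is 0.7 kcal/mol or less; for the 26 pairs that can be ranked in electronic energy, the ranking in free energy is the same in 26, reversed in none and too close to call in none; this pair was itself counted.

In the case of one more pair from this class, the difference in free energy can be put equal to the one in electronic energy, a rule that is off by 0.7 kcal/mol or less eight times out of ten; of the 26 ranked pairs the ranking survives in 26; for a single reaction energy the median shift is 13.4 kcal/mol, two times the difference's 0.2 kcal/mol or more; agreement between the two settings is counted; the accuracy of the harmonic treatment is a separate matter.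

For this pair the rule is off by 0.6 kcal/mol, a miss within the 0.7 kcal/mol that covers eight pairs in ten; and a ranking is possible in free energy (the methoxymethyl member lower) but not in electronic energy.

How often such an estimate holds was counted on some computed cases of the class; for further cases it may hold less often.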